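I begin with the drawing. The step as drawn is `N1(CCC2(CCNC2=O)CC1)c1c2[c:3]([Cl:8])n[nH]c2ncc1-c1cc2cnn(C)c2cc1.C[NH:1]C>>[nH]1c2ncc(c(c2[c:3]([NH+:1](C)C)n1)N1CCC2(CCNC2=O)CC1)-c1ccc2n(ncc2c1)C.[Cl-:8]`. The substrate has a five-membered ring with two adjacent nitrogens, fused to a six-membered ring with one nitrogen. C3 belongs to the ring with two nitrogens. One of those nitrogens is its neighbour, and Cl8 sits on it. Its other ring neighbour is a fusion carbon. The next atom round from that fusion carbon carries a saturated six-membered ring, bonded through that ring's nitrogen. In the dimethylamine, N1 bears two methyl groups and one hydrogen. Two bonds change: C3-N1 forms and C3-Cl8 breaks. In the product, N1 carries a positive formal charge and its hydrogen, and Cl8 stands apart as chloride. The step is an attack of a neutral amine at a heteroaryl carbon that carries chlorine.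

How high is the saddle point? Which number do I call the barrier? How far does the answer move with the kind of energy, and how far with the zero? I fix my terms now: the measure is gas-phase electronic energy, from the separate molecules, where nothing else is named. Behind the energies and coordinates stands a neural network potential named OrbMol v2. On those terms this step has a barrier of 28.2 kcal/mol above the isolated molecules, in electronic energy. The path started from one initial conformer.

Next I turn to the kind of energy. In the treatment after Grimme, each vibration's entropy lies between that of a harmonic oscillator and that of a free rotor, the softer vibrations nearer the rotor, while zero-point energy and enthalpy stay harmonic. On the scale of free energy (Grimme's treatment of low modes, 1 atm and 298 K), the barrier counted from the separated molecules stands 14.2 kcal/mol above its value in electronic energy. The step then has a barrier of 42.4 kcal/mol above the separate molecules, in free energy.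

Now, what about the zero? Two partners give me a second place to count from. From the complex of both partners the electronic barrier is 6.5 kcal/mol higher than from the separated molecules. The step there has a barrier of 34.7 kcal/mol above the complex of the two partners, in electronic energy. Free energy gives a barrier of 36.9 kcal/mol above the complex of both partners, in free energy.

Where does the step lead? It shows a reaction energy of -15.4 kcal/mol between the path's two minima, the products staying together as an ion pair (the zero here is the complex, not the isolated molecules), in electronic energy. The potential stands in for ωB97M-V/def2-TZVPD. One shift fitted to DFT on like steps lowered the energy of the saddle point by three tenths of a kcal/mol.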